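`[N-:5]=[N+:9]=[O:4].COC(=O)O[CH:6]=[C:3](C)C`

Start with the alkene and look at what sits on each end. C6 carries one hydrogen and the oxygen of a carbonate group, while C3 carries two methyl groups. Facing them is nitrous oxide, with N5 at one end, N9 in the middle and O4 at the other end. Here is the reaction as drawn: `[N-:5]=[N+:9]=[O:4].COC(=O)O[CH:6]=[C:3](C)C>>COC(=O)O[C@H:6]1[N:5]=[N:9][O:4][C:3]1(C)C`. The step drawn here, read from left to right, is a 1,3-dipolar cycloaddition of nitrous oxide to an alkene.

Which bonds must change? O4-C3 forms and N5-C6 forms, so a ring of five atoms closes through C3, C6, N5, N9 and O4. C3-C6 drops to a single bond, and O4-N9 drops to a single bond.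

What would you expect from these structures alone? The forecaster reasoned that nitrous oxide is a sluggish dipole with a costly bend. The forecaster reasoned that the carbonate oxygen on C6 pushes electron density to C3. That push should lower the barrier relative to a simple alkene. The forecaster thought that the two methyl groups on C3 would take back some of that gain. And the energy of the whole step? The forecaster expected a downhill reaction because two new bonds form at the expense of two pi components. It reasoned that the weak nitrogen-oxygen single bond in the ring and the stable dipole would keep the gain in check.

Now to the calculation. What follows is electronic energy at ωB97M-V/def2-TZVP on geometries from B3LYP-D3(BJ)/def2-SVP in the gas phase, with each barrier counted from the separated molecules, wherever nothing else is named. How high is the saddle point? The calculation places it at a barrier that comes to 30.2 kcal/mol above the separated molecules, in electronic energy at ωB97M-V/def2-TZVP//B3LYP-D3(BJ)/def2-SVP in the gas phase. The blind forecast of 24.0 kcal/mol for the barrier in electronic energy above the separated molecules at ωB97M-V/def2-TZVP//B3LYP-D3(BJ)/def2-SVP in the gas phase lies 6.2 kcal/mol under the calculated value.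

Is that the only figure you can quote for this saddle point? Let us walk through the kinds of energy. Zero-point energy is the vibrational energy that a molecule keeps even in its lowest state. Include it and you reach a barrier that comes to 30.9 kcal/mol above the separated molecules, in electronic energy with zero-point energy at ωB97M-V/def2-TZVP//B3LYP-D3(BJ)/def2-SVP in the gas phase. Enthalpy comes next, with a barrier that comes to 30.1 kcal/mol above the separated molecules, in enthalpy at ωB97M-V/def2-TZVP//B3LYP-D3(BJ)/def2-SVP in the gas phase. Turn to free energy and you meet a barrier that comes to 42.2 kcal/mol above the separated molecules, in free energy (harmonic, 1 atm) at ωB97M-V/def2-TZVP//B3LYP-D3(BJ)/def2-SVP in the gas phase. Treat the low modes differently and you read a barrier that comes to 42.4 kcal/mol above the separated molecules, in free energy (low modes after Grimme, 1 atm) at ωB97M-V/def2-TZVP//B3LYP-D3(BJ)/def2-SVP in the gas phase. What about the standard state? The harmonic treatment then gives a barrier that comes to 40.3 kcal/mol above the separated molecules, in free energy (harmonic, 1 M) at ωB97M-V/def2-TZVP//B3LYP-D3(BJ)/def2-SVP in the gas phase. With the low modes treated differently once again, you arrive at a barrier that comes to 40.5 kcal/mol above the separated molecules, in free energy (low modes after Grimme, 1 M) at ωB97M-V/def2-TZVP//B3LYP-D3(BJ)/def2-SVP in the gas phase.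

Where does the step lead? The path has a reaction energy that comes to -2.5 kcal/mol between the minima at the two ends of the path, in electronic energy at B3LYP-D3(BJ)/def2-SVP in the gas phase. It also has a reaction energy that comes to -9.4 kcal/mol between the minima at the two ends of the path, in electronic energy at ωB97M-V/def2-TZVP//B3LYP-D3(BJ)/def2-SVP in the gas phase. The calculation finds a reaction energy that comes to -13.6 kcal/mol between the separate, relaxed molecules of the two sides, in electronic energy at ωB97M-V/def2-TZVP//B3LYP-D3(BJ)/def2-SVP in the gas phase. The blind forecast of -16.0 kcal/mol for the reaction energy in electronic energy between the separate, relaxed molecules of the two sides at ωB97M-V/def2-TZVP//B3LYP-D3(BJ)/def2-SVP in the gas phase lies 2.4 kcal/mol under the calculated value.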